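In `COC(=O)[CH-:3][S@+:4](C)[CH2:2][C:1](Br)=[CH2:7]>>COC(=O)[C@@H:3]([CH2:7][C:1](Br)=[CH2:2])[S:4]C`, the bond that has to be made is C7-C3 and the bond that has to be broken is C2-S4. As drawn, from left to right, this step is a [2,3]-sigmatropic rearrangement of an allylic sulfonium or ammonium ylide. The reactant, `[CH2:7]=[C:1](Br)[CH2:2][S@@+:4](C)[CH-:3]C(=O)OC`, carries formal charges on two neighbouring atoms: C3 is a carbanion centre with a formal negative charge, and S4 is a sulfonium centre with a formal positive charge. C3 bears one hydrogen and a methyl ester group, attached through its carbonyl carbon. S4 bears three carbon substituents: C3, a methyl group and the methylene carbon C2, and it is drawn as a stereocentre with a defined configuration. C2 is joined to C1, which carries a bromine atom and is double-bonded to the terminal methylene carbon C7. The bromine therefore stands on the central carbon of the allyl unit C2, C1, C7. The two atoms that have to join, C3 and C7, lie at the two ends of the chain C3, S4, C2, C1, C7. As C7-C3 forms and C2-S4 breaks, the allyl unit changes its bonding in the same step: C1-C2 rises to a double bond and C7-C1 drops to a single bond. The product, `[CH2:2]=[C:1](Br)[CH2:7][C@@H:3]([S:4]C)C(=O)OC`, has no formal charges. New in it are the C7-C3 bond and the C1-C2 double bond, with C2 as the terminal methylene at the bromine-bearing C1. C3 now bears hydrogen, the ester group, C7 and S4, a neutral sulfur that keeps its methyl group, and C3 is drawn as a stereocentre with a defined configuration. On geometries from B3LYP-D3(BJ)/def2-SVP throughout: electronic energies in the gas phase, with barriers from the reactant at its lowest located minimum. 7.5 kcal/mol at B3LYP-D3(BJ)/def2-SVP, 16.1 kcal/mol at ωB97M-V/def2-TZVP: this step's barrier moves by +8.6 kcal/mol between the two. That move has a median of +6.3 kcal/mol in its class (31 steps computed alike) and runs from +4.0 kcal/mol to +8.8 kcal/mol in eight of ten: this step lies inside that span. What to allow for on a next step of this class computed alike: 2.5 kcal/mol around the barrier at B3LYP-D3(BJ)/def2-SVP with the class's median added, as in eight of ten or more of these steps. For this step too the sum came within the allowance: 13.8 kcal/mol, 2.3 kcal/mol from its barrier at ωB97M-V/def2-TZVP; taken as it is, the barrier at B3LYP-D3(BJ)/def2-SVP misses that at ωB97M-V/def2-TZVP by 8.6 kcal/mol; this step is itself among the 31 steps counted.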